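`CC(=O)[N:1]=[S@:6](c1ccc(Cl)cc1)[CH2:4][C:7](C)=[CH2:3]`

Look first at what sits on the reacting atoms. N1 carries an acetyl group and is joined to S6 in the reactant. S6 also carries a para-chlorophenyl ring and the methylene carbon C4. C4 is bonded to C7, which bears a methyl group and is double-bonded to the terminal methylene carbon C3. Here is the whole reaction on the board: `CC(=O)[N:1]=[S@:6](c1ccc(Cl)cc1)[CH2:4][C:7](C)=[CH2:3]>>CC(=O)[N:1]([CH2:3][C:7](C)=[CH2:4])[S:6]c1ccc(Cl)cc1`.

As drawn, from left to right, this step is a [2,3] rearrangement of an allyl sulfilimine to an N-allyl sulfenamide.

What changes? C3-N1 forms and C4-S6 breaks. C7-C4 rises to a double bond, and C3-C7 and N1-S6 each drop to a single bond.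

How high should this climb be, going by the structures alone? The forecaster assumed a concerted suprafacial shift with little charge separation, and it reasoned that this would keep the barrier down. The forecaster thought that the acetyl group would lower the nucleophilicity of nitrogen and raise the barrier somewhat. And the energy of the whole step? The forecaster argued that a weak sulfur-carbon bond would be traded for a strong nitrogen-carbon bond. The forecaster expected the step to run downhill as a hypervalent sulfur became a normal two-coordinate sulfur. The forecaster concluded that acetyl stabilization of the nitrogen in the reactant would trim the driving force.

Now for numbers. Before the first one, you need the ground rules: unless something else is named, an energy here is an electronic energy at ωB97M-V/def2-TZVP on geometries from B3LYP-D3(BJ)/def2-SVP in the gas phase and a barrier is counted from the reactant at its lowest located minimum. What is the barrier, then? The calculation gives a barrier that comes to 23.3 kcal/mol above the reactant at its lowest located minimum, in electronic energy at ωB97M-V/def2-TZVP//B3LYP-D3(BJ)/def2-SVP in the gas phase. The blind forecast of 20.0 kcal/mol for the barrier in electronic energy above the reactant at its lowest located minimum at ωB97M-V/def2-TZVP//B3LYP-D3(BJ)/def2-SVP in the gas phase came out 3.3 kcal/mol too low.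

From where is that barrier counted? You have two starting points here, and each is a minimum on the reactant side. The one at the reactant end of the path brings you to a barrier that comes to 23.2 kcal/mol above the minimum at the reactant end of the path, in electronic energy at ωB97M-V/def2-TZVP//B3LYP-D3(BJ)/def2-SVP in the gas phase.

Next, keep the geometries and vary the method. On the geometries optimised at B3LYP-D3(BJ)/def2-SVP, the saddle point's and those of the minima on both sides, the barrier in electronic energy above the reactant at its lowest located minimum in the gas phase comes to 12.9 kcal/mol at B3LYP-D3(BJ)/def2-SVP, 15.9 kcal/mol at B3LYP-D3(BJ)/def2-TZVP, 19.5 kcal/mol at ωB97X-D/def2-SVP and 23.3 kcal/mol at ωB97M-V/def2-TZVP. Set against the geometry's own level, in electronic energy in the gas phase, the change from B3LYP-D3(BJ)/def2-SVP to B3LYP-D3(BJ)/def2-TZVP//B3LYP-D3(BJ)/def2-SVP raises the barrier, counted from the reactant at its lowest located minimum, by 3.0 kcal/mol. In electronic energy in the gas phase, the change from B3LYP-D3(BJ)/def2-SVP to ωB97X-D/def2-SVP//B3LYP-D3(BJ)/def2-SVP raises the barrier, counted from the reactant at its lowest located minimum, by 6.6 kcal/mol.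

What about a surrounding medium? Four continuum settings answer that. Begin with the first: going from the gas phase to a conductor-like polarizable continuum model of acetonitrile at B3LYP-D3(BJ)/def2-SVP, in electronic energy, raises the barrier, counted from the reactant at its lowest located minimum, by 1.5 kcal/mol. The second comes next: going from the gas phase to the SMD (solvation model based on density) continuum model of acetonitrile at B3LYP-D3(BJ)/def2-SVP, in electronic energy, moves the barrier, counted from the reactant at its lowest located minimum, by 0.7 kcal/mol: the two values count as about the same. Third in line: going from the gas phase to a conductor-like polarizable continuum model of toluene at B3LYP-D3(BJ)/def2-SVP, in electronic energy, moves the barrier, counted from the reactant at its lowest located minimum, by 0.8 kcal/mol: the two values count as about the same. And the fourth: going from the gas phase to the SMD (solvation model based on density) continuum model of toluene at B3LYP-D3(BJ)/def2-SVP, in electronic energy, moves the barrier, counted from the reactant at its lowest located minimum, by 0.3 kcal/mol: the two values count as about the same.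

Where does the step lead? The step has a -23.7 kcal/mol reaction energy between the reactant and the product, each at its lowest located minimum, in electronic energy at ωB97M-V/def2-TZVP//B3LYP-D3(BJ)/def2-SVP in the gas phase. The blind forecast of -18.0 kcal/mol for the reaction energy in electronic energy between the reactant and the product, each at its lowest located minimum at ωB97M-V/def2-TZVP//B3LYP-D3(BJ)/def2-SVP in the gas phase came out 5.7 kcal/mol too high. The path shows a -20.6 kcal/mol reaction energy between the minima at the two ends of the path, in electronic energy at ωB97M-V/def2-TZVP//B3LYP-D3(BJ)/def2-SVP in the gas phase. The path also shows a -26.8 kcal/mol reaction energy between the minima at the two ends of the path, in electronic energy at B3LYP-D3(BJ)/def2-SVP in the gas phase.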